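`[H]/[N:3]=[CH:2]/[C:8]1(N)C[CH:5]1C.[H][H]`

Notes to self on the six-membered ring of reacting atoms at the saddle point: N3, C2, C8, C5, Ha, Hb. The step is `[H]/[N:3]=[CH:2]/[C:8]1(N)C[CH:5]1C.[H][H]>>C[CH2:5]C/[C:8](N)=[CH:2]/[NH2:3]`.

Reading it off the drawn structures. In `[H]/[N:3]=[CH:2]/[C:8]1(N)C[CH:5]1C` the imine carbon C2 hangs on C8, and C8 is one corner of a three-membered carbon ring that also holds C5, the carbon with the methyl group. C8 carries the amino group as well. The partner is `[H][H]`. Hb-Ha breaks. N3-Hb forms at the imine nitrogen, and C5-Ha forms at the ring carbon. C5-C8 breaks, so the small ring opens into a chain. N3-C2 drops to a single bond and C8-C2 rises to a double bond. What comes out is `C[CH2:5]C/[C:8](N)=[CH:2]/[NH2:3]`, with amino groups on both carbons of the new double bond.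

The saddle point and the minima on both sides were optimised at B3LYP-D3(BJ)/def2-SVP; every other level here is a single point on those geometries.

Questions to keep open. How high is the barrier at the geometry's own level? What do the other levels give for this same saddle point? What does the dispersion term contribute to the barrier?

Convention for these notes: energies are given in electronic energy at B3LYP-D3(BJ)/def2-SVP in the gas phase, unless something else is named, and a barrier is counted from the separated molecules.

Barriers, taking the levels by name: with the saddle point and the minima on both sides kept as optimised at B3LYP-D3(BJ)/def2-SVP, the barrier in electronic energy above the separated molecules in the gas phase comes to 46.0 kcal/mol at B3LYP-D3(BJ)/def2-SVP, 50.9 kcal/mol at B3LYP/def2-SVP and 59.8 kcal/mol at M06-2X/def2-TZVP.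

For the dispersion term alone, at B3LYP-D3(BJ)/def2-SVP, in electronic energy, the D3(BJ) dispersion term lowers the barrier, counted from the separated molecules, by 5.0 kcal/mol.

Then the shift against the geometry's own level: going from B3LYP-D3(BJ)/def2-SVP to M06-2X/def2-TZVP//B3LYP-D3(BJ)/def2-SVP, in electronic energy in the gas phase, raises the barrier, counted from the separated molecules, by 13.9 kcal/mol.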